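The forecaster thought at once of a hydrogen hopping inside one molecule. I follow that thought and check the drawing for myself. The reactant is `C=[CH:7][C:8](O)=[N+:9]=[C-:4]C`. H7 sits on C7. C7 is bonded to C8, C8 carries the hydroxyl group and is bonded to N9, and N9 is bonded to C4. C4 bears a methyl group and the formal negative charge. N9 bears the formal positive charge. The product is `C=[C:7]=[C:8](O)/[N:9]=[CH:4]/C`, with no formal charges drawn. So two bonds do the work. C7-H7 breaks. C4-H7 forms. Counting H7, C7, C8, N9 and C4, I get a ring of five atoms at the transition state.

Now the forecaster's argument. The forecaster reasoned that C4 should act as a strong internal base. It reasoned that the step would quench the separated charges and should release a great deal of energy. The forecaster judged the hydrogen on C7 to be a poor proton to give away. It thought that the small ring would force a bent path for the hydrogen, and that both points should cost energy. The forecaster held that the basicity and the driving force would pull the other way. From that balance it expected a barrier of middling height. The forecaster argued that a strongly energy-releasing step should have a transition state close to the reactant. It expected the breaking bond to be stretched only a bit and the forming bond to be still clearly longer than a normal bond. The forecaster assumed that the ring would keep the two distances from differing wildly.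

Next, the geometry. I start from the ends of the path: the calculation gives C7-H7 at 1.09 Å at the reactant end of the path, and it gives C4-H7 at 1.11 Å at the product end of the path. At the saddle point, C7-H7 at the transition state, 1.34 Å, is shorter than C4-H7, 1.52 Å. The mode there is sharp, with a single imaginary frequency of 1347i cm-1.

How far have the bonds changed? A convention is needed for that: charges are IAO charges and bond orders are Wiberg bond orders in the IAO basis, at B3LYP-D3(BJ)/def2-SVP. The calculation gives C7-H7 with a bond order of 0.52 at the transition state and C4-H7 with a bond order of 0.40. In terms of progress, on average the two forming and breaking bonds stand at 44% of their change in bond order. The backbone takes part as well, and the calculation gives C8-C7 with a bond order of 1.30 and C8-N9 with a bond order of 1.33. I also look at the migrating atom, where the calculation gives a charge of 0.15 e on H7 at the reactant end of the path and then a charge of 0.12 e on H7 at the transition state. On the shape of the path, the path has a single stage.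

Now I need energies, and a convention for them too: what follows is electronic energy at M06-2X/def2-TZVP on geometries from B3LYP-D3(BJ)/def2-SVP in the gas phase wherever nothing else is named, with each barrier counted from the minimum at the reactant end of the path. For the climb, the calculation gives a 33.1 kcal/mol barrier in electronic energy above the minimum at the reactant end of the path at M06-2X/def2-TZVP//B3LYP-D3(BJ)/def2-SVP in the gas phase. Across the whole step it gives a reaction energy of -12.4 kcal/mol in electronic energy between the minima at the two ends of the path at M06-2X/def2-TZVP//B3LYP-D3(BJ)/def2-SVP in the gas phase. I check other functionals on this geometry: the same saddle point gives a barrier in electronic energy above the minimum at the reactant end of the path in the gas phase of 31.6 kcal/mol at B3LYP-D3(BJ)/def2-SVP, 29.0 kcal/mol at ωB97M-V/def2-TZVP and 33.1 kcal/mol at M06-2X/def2-TZVP.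

Now the verdicts, item by item. On the breaking bond, the blind forecast of 1.32 Å for C7-H7 at the transition state came out 0.02 Å too short, which counts as a hit. On the forming bond, the forecast of 1.42 Å for C4-H7 came out 0.10 Å too short, which counts as a hit. On where the saddle point lies, the blind forecast that the transition state would be early does not hold: this is a central transition state. On the height, the blind forecast of 27.0 kcal/mol for the barrier in electronic energy above the minimum at the reactant end of the path at M06-2X/def2-TZVP//B3LYP-D3(BJ)/def2-SVP in the gas phase came out 6.1 kcal/mol too low.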